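The groups on and next to the reacting atoms are the place to start in `CCC(=O)[C@:6](C)([CH2:4][CH:8]=[CH2:3])[CH:9]=[CH2:1]>>CCC(=O)/[C:6](C)=[CH:9]\[CH2:1][CH2:3][CH:8]=[CH2:4]`. The step drawn here, read from left to right, is a Cope rearrangement.

The reactant is an open-chain ketone with an ethyl group on one side of the carbonyl and a quaternary carbon, C6, on the other. C6 carries four carbon groups: the ketone, a methyl group, a vinyl group and an allyl group, and the structure is drawn with a set configuration at that centre. In the vinyl group, C9 bears one hydrogen and is double-bonded to the methylene end C1. The allyl group is attached through its methylene carbon C4, which is bonded to C8; C8 bears one hydrogen and is double-bonded to the methylene end C3. Read from end to end, C1, C9, C6, C4, C8 and C3 make a chain of six carbons with an alkene at each end, and the ketone and the methyl group hang from its C6.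

One bond forms and one breaks. C3-C1 forms, joining the two methylene ends, and C4-C6 breaks, taking the allyl carbon off the quaternary centre. C8-C4 rises to a double bond and C6-C9 rises to a double bond, while C3-C8 drops to a single bond and C9-C1 drops to a single bond. At the saddle point the reacting atoms form a ring of six atoms, in a chair shape. In the product the ketone sits on an alkene carbon that keeps the methyl group, and the other end of the chain is a terminal alkene.

Electronic energies in the gas phase, barriers from the reactant at its lowest located minimum; both levels on geometries from B3LYP-D3(BJ)/def2-SVP. This step's barrier reads 33.9 kcal/mol at M06-2X/def2-TZVP and 35.9 kcal/mol at ωB97M-V/def2-TZVP, a move by +2.0 kcal/mol. For that change the class's median is +2.2 kcal/mol over 506 steps computed alike; eight of ten lie between +1.8 kcal/mol and +2.8 kcal/mol; this step lies inside that span. In eight of ten or more of these steps the class's median, added to the barrier at M06-2X/def2-TZVP, gave the barrier at ωB97M-V/def2-TZVP to within 0.6 kcal/mol: on a next step of the class computed alike allow for that much. Held against this step: the sum, 36.1 kcal/mol, lies 0.2 kcal/mol from the barrier at ωB97M-V/def2-TZVP, 35.9 kcal/mol: inside the allowance.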